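`COc1ccc([C@H](C)[CH:9]=[O+:8][BH3-:5])cc1`

Look first at what sits on the reacting atoms. C9 carries one hydrogen and a double bond to O8, and its other neighbour is a carbon bearing a methyl group and a para-methoxyphenyl ring. O8 has a formal positive charge. B5, bound to O8, has a formal negative charge and three hydrogens, and H5 is one of them. Here is the step as drawn: `COc1ccc([C@H](C)[CH:9]=[O+:8][BH3-:5])cc1>>COc1ccc([C@H](C)[CH2:9][O:8][BH2:5])cc1`.

The step drawn here, read from left to right, is a hydride shift from boron to carbon in the Lewis adduct of a borane and a carbonyl compound.

What must change? B5-H5 breaks, the new bond H5-C9 forms, and C9-O8 drops to a single bond. Both formal charges are gone in the product.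

So what would you expect before any calculation? The forecaster reasoned that the positive oxygen would leave C9 poor in electrons. It reasoned that the hydrogens on the negative boron would be hydridic. The forecaster thought the methyl and anisyl groups would raise the barrier slightly. It argued that the shift would need very little reorganization, so the forecaster expected an easy climb. And the energy of the whole step? The forecaster reasoned that a weak dative oxygen-boron bond and a carbon-oxygen pi bond would be traded for a true covalent boron-oxygen bond and a carbon-hydrogen bond. It concluded that the step should run strongly downhill.

Now to the calculation. The level is ωB97M-V/def2-TZVP//B3LYP-D3(BJ)/def2-SVP in the gas phase and the energies are given in electronic energy, unless something else is named; a barrier is counted from the reactant at its lowest located minimum. How high is the climb? The saddle point sits at a 15.0 kcal/mol barrier in electronic energy above the reactant at its lowest located minimum at ωB97M-V/def2-TZVP//B3LYP-D3(BJ)/def2-SVP in the gas phase. The blind forecast of 8.0 kcal/mol for the barrier in electronic energy above the reactant at its lowest located minimum at ωB97M-V/def2-TZVP//B3LYP-D3(BJ)/def2-SVP in the gas phase was 7.0 kcal/mol too low.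

What happens when you change the method? On the geometries optimised at B3LYP-D3(BJ)/def2-SVP, the saddle point's and those of the minima on both sides, the barrier in electronic energy above the reactant at its lowest located minimum in the gas phase comes to 16.6 kcal/mol at B3LYP-D3(BJ)/def2-SVP, 15.6 kcal/mol at M06-2X/6-31G(d), 14.2 kcal/mol at PBE0-D3(BJ)/def2-TZVP, 16.4 kcal/mol at ωB97X-D/def2-SVP and 15.0 kcal/mol at ωB97M-V/def2-TZVP. Set two of these against the method of the geometry itself. In electronic energy in the gas phase, the change from B3LYP-D3(BJ)/def2-SVP to PBE0-D3(BJ)/def2-TZVP//B3LYP-D3(BJ)/def2-SVP lowers the barrier, counted from the reactant at its lowest located minimum, by 2.4 kcal/mol. Beside that, in electronic energy in the gas phase, the change from B3LYP-D3(BJ)/def2-SVP to ωB97X-D/def2-SVP//B3LYP-D3(BJ)/def2-SVP moves the barrier, counted from the reactant at its lowest located minimum, by 0.2 kcal/mol, which counts as about the same.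

And what does a continuum around the molecule do? Going from the gas phase to a conductor-like polarizable continuum model of toluene at B3LYP-D3(BJ)/def2-SVP, in electronic energy, raises the barrier, counted from the reactant at its lowest located minimum, by 1.6 kcal/mol. Next, going from the gas phase to the SMD (solvation model based on density) continuum model of toluene at B3LYP-D3(BJ)/def2-SVP, in electronic energy, raises the barrier, counted from the reactant at its lowest located minimum, by 1.3 kcal/mol. Then, going from the gas phase to a conductor-like polarizable continuum model of acetonitrile at B3LYP-D3(BJ)/def2-SVP, in electronic energy, raises the barrier, counted from the reactant at its lowest located minimum, by 2.9 kcal/mol. Finally, going from the gas phase to the SMD (solvation model based on density) continuum model of acetonitrile at B3LYP-D3(BJ)/def2-SVP, in electronic energy, raises the barrier, counted from the reactant at its lowest located minimum, by 3.2 kcal/mol.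

Where does the step lead? The path ends with a reaction energy of -37.2 kcal/mol in electronic energy between the minima at the two ends of the path at ωB97M-V/def2-TZVP//B3LYP-D3(BJ)/def2-SVP in the gas phase. The geometry's own method gives a reaction energy of -36.4 kcal/mol in electronic energy between the minima at the two ends of the path at B3LYP-D3(BJ)/def2-SVP in the gas phase. The separated species show a reaction energy of -37.5 kcal/mol in electronic energy between the separate, relaxed molecules of the two sides at ωB97M-V/def2-TZVP//B3LYP-D3(BJ)/def2-SVP in the gas phase. The blind forecast of -38.0 kcal/mol for the reaction energy in electronic energy between the separate, relaxed molecules of the two sides at ωB97M-V/def2-TZVP//B3LYP-D3(BJ)/def2-SVP in the gas phase was 0.5 kcal/mol too low, which counts as a hit.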